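Which bonds change in this step, and how high is its barrier?

Start from the groups on and next to the reacting atoms in `O=C1CC[N+:8](=[CH2:4])[N-:7]1.C[C:3]#[C:1]CC#N>>C[C:3]1=[C:1](CC#N)[N:7]2C(=O)CC[N:8]2[CH2:4]1`.

The step drawn here, read from left to right, is a 1,3-dipolar cycloaddition of an azomethine imine to an alkyne.

In `[CH2:4]=[N+:8]1CCC(=O)[N-:7]1`, a five-membered ring holds N8, N7, a carbonyl carbon and two methylene carbons. N8 bears the formal positive charge and a double bond to C4, a methylene carbon outside the ring. N7 bears the formal negative charge; it is bonded to N8 and to the carbonyl carbon. In `C[C:3]#[C:1]CC#N`, C3 and C1 are the two alkyne carbons. C3 bears a methyl group, and C1 bears a cyanomethyl group.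

Two bonds form: C4-C3 and N7-C1. C4-N8 drops to a single bond, and C3-C1 drops to a double bond. The product, `C[C:3]1=[C:1](CC#N)[N:7]2C(=O)CC[N:8]2[CH2:4]1`, has a new five-membered ring of C3, C1, N7, N8 and C4, which shares both nitrogens with the original ring and carries no formal charges. C4 is now a ring methylene bonded to N8 and C3.

Both barriers count from the separated molecules, at B3LYP-D3(BJ)/def2-SVP in the gas phase, with geometries and harmonic frequencies of that level; in this class two molecules meet at the saddle point.

The energy that vibrations keep at absolute zero, the zero-point energy, differs between starting point and saddle point: that difference is added to the electronic barrier.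

For this step the calculation gives 4.1 kcal/mol in electronic energy and 5.7 kcal/mol with zero-point energy: its correction is +1.6 kcal/mol.

Counted over 392 of the class's steps, the correction has a median of +1.0 kcal/mol; the middle four fifths reach from +0.7 kcal/mol to +1.4 kcal/mol; the step told here lies over that range.

On a further step of the class add 1.0 kcal/mol to the electronic barrier and keep a margin of 0.4 kcal/mol: that held in at least four of five counted steps.

For this step the sum is 5.1 kcal/mol, the computed barrier 5.7 kcal/mol: a gap of 0.6 kcal/mol, outside the margin.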